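In `C/[CH:2]=[N+:1](/C)[O-:8].CC[C:5](C)=[CH2:7]>>CC[C@@:5]1(C)[C@H:2](C)[N:1](C)[O:8][CH2:7]1`, two bonds have to form, C2-C5 and O8-C7. No bond breaks as drawn; C2-N1 drops to a single bond, and C5-C7 drops to a single bond. As drawn, from left to right, this step is a 1,3-dipolar cycloaddition of a nitrone to an alkene. C2 carries a methyl group and a hydrogen, and N1 carries a methyl group and O8. C5 bears a methyl and an ethyl group, and C7 is the methylene end of the alkene. In the reactant N1 has a formal positive charge and O8 a formal negative one; the product is neutral at both atoms. The drawn product holds a ring of five atoms: C5, C2, N1, O8 and C7.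

The saddle point and the minima on both sides were optimised at B3LYP-D3(BJ)/def2-SVP in the gas phase. At that saddle point the reacting atoms form a ring of five atoms, and the structure is exo. Every other level here is a single point on those geometries. How high does the barrier stand at the level of the optimisation, and how large is the reaction energy? What does each further level give for these two quantities, and how far does each barrier lie from the starting figure?

Energies are given in electronic energy at B3LYP-D3(BJ)/def2-SVP in the gas phase and a barrier is counted from the separated molecules, unless something else is named. For this step the calculation gives a barrier of 16.2 kcal/mol at B3LYP-D3(BJ)/def2-SVP in the gas phase, in electronic energy, above the separated molecules. Across the whole step comes a reaction energy of -24.7 kcal/mol at B3LYP-D3(BJ)/def2-SVP in the gas phase, in electronic energy, between the separate, relaxed molecules of the two sides. These two values are the reference for each shift below.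

The line of single points opens with a barrier of 25.9 kcal/mol at B3LYP/6-31G(d)//B3LYP-D3(BJ)/def2-SVP in the gas phase, in electronic energy, above the separated molecules. Over the whole step the same single points yield a reaction energy of -17.4 kcal/mol at B3LYP/6-31G(d)//B3LYP-D3(BJ)/def2-SVP in the gas phase, in electronic energy, between the separate, relaxed molecules of the two sides. Set against B3LYP-D3(BJ)/def2-SVP, B3LYP/6-31G(d)//B3LYP-D3(BJ)/def2-SVP raises the barrier, counted from the separated molecules, by 9.7 kcal/mol; both barriers are in electronic energy in the gas phase.

What does the barrier come to with another functional? The next single point arrives at a barrier of 20.6 kcal/mol at PBE0-D3(BJ)/def2-TZVP//B3LYP-D3(BJ)/def2-SVP in the gas phase, in electronic energy, above the separated molecules. For the whole step it yields a reaction energy of -25.6 kcal/mol at PBE0-D3(BJ)/def2-TZVP//B3LYP-D3(BJ)/def2-SVP in the gas phase, in electronic energy, between the separate, relaxed molecules of the two sides. Set against B3LYP-D3(BJ)/def2-SVP, PBE0-D3(BJ)/def2-TZVP//B3LYP-D3(BJ)/def2-SVP raises the barrier, counted from the separated molecules, by 4.4 kcal/mol; both barriers are in electronic energy in the gas phase.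

Then M06-2X/6-311+G(d,p) and M06-2X/def2-TZVP come in turn, one basis set after the other. The former brings a barrier of 20.9 kcal/mol at M06-2X/6-311+G(d,p)//B3LYP-D3(BJ)/def2-SVP in the gas phase, in electronic energy, above the separated molecules, and its figure for the whole step is a reaction energy of -29.1 kcal/mol at M06-2X/6-311+G(d,p)//B3LYP-D3(BJ)/def2-SVP in the gas phase, in electronic energy, between the separate, relaxed molecules of the two sides. Set against B3LYP-D3(BJ)/def2-SVP, M06-2X/6-311+G(d,p)//B3LYP-D3(BJ)/def2-SVP raises the barrier, counted from the separated molecules, by 4.7 kcal/mol; both barriers are in electronic energy in the gas phase. And with the other basis set? Here the saddle point stands at a barrier of 23.3 kcal/mol at M06-2X/def2-TZVP//B3LYP-D3(BJ)/def2-SVP in the gas phase, in electronic energy, above the separated molecules. The two sides of the step are then separated by a reaction energy of -26.6 kcal/mol at M06-2X/def2-TZVP//B3LYP-D3(BJ)/def2-SVP in the gas phase, in electronic energy, between the separate, relaxed molecules of the two sides. Set against B3LYP-D3(BJ)/def2-SVP, M06-2X/def2-TZVP//B3LYP-D3(BJ)/def2-SVP raises the barrier, counted from the separated molecules, by 7.1 kcal/mol; both barriers are in electronic energy in the gas phase.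

The last level in the line shares its basis set with the level of the optimisation. It assigns the step a barrier of 18.5 kcal/mol at ωB97X-D/def2-SVP//B3LYP-D3(BJ)/def2-SVP in the gas phase, in electronic energy, above the separated molecules. Over the whole step it yields a reaction energy of -31.6 kcal/mol at ωB97X-D/def2-SVP//B3LYP-D3(BJ)/def2-SVP in the gas phase, in electronic energy, between the separate, relaxed molecules of the two sides. Set against B3LYP-D3(BJ)/def2-SVP, ωB97X-D/def2-SVP//B3LYP-D3(BJ)/def2-SVP raises the barrier, counted from the separated molecules, by 2.3 kcal/mol; both barriers are in electronic energy in the gas phase.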